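Three bonds change in `C[S@@:1](=[O:3])[C:7]1(c2c(F)c(F)c(F)c(F)c2F)CC[CH2:4]1>>C[S:1][OH:3].Fc1c(F)c(F)c([C:7]2=[CH:4]CC2)c(F)c1F`: H4-O3 forms, H4-C4 breaks, and C7-S1 breaks. Let us read the drawing slowly. O3 sits on S1, and S1 sits on C7. C4 is the ring neighbour of C7, and it carries H4. In one step O3 takes H4 from C4, S1 leaves C7, S1-O3 drops to a single bond, and C4-C7 rises to a double bond. The carbon ring has four atoms as drawn, and the ring of the product keeps all four.

Now we make one change. Our second reactant is `C[S@:1](=[O:3])[C:7]1(C2CC2)CC[CH2:4]1`: the pentafluorophenyl group on C7 gives way to a cyclopropyl group, and nothing else differs but the configuration drawn at S1, which does not matter here, since the two enantiomers of each reactant react alike. The varied group stands directly on an atom that loses a bond. What does the swap do to the barrier? What happens at C7-S1, the bond on the very atom we touched? And what happens to H4 as it passes from C4 to O3?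

Let us take the barrier. The setting, unless another is named: electronic energy, ωB97M-V/def2-TZVP//B3LYP-D3(BJ)/def2-SVP, the gas phase, with a barrier measured from the reactant at its lowest located minimum. In the calculation, from the pentafluorophenyl member to the cyclopropyl member the barrier in electronic energy above the reactant at its lowest located minimum at ωB97M-V/def2-TZVP//B3LYP-D3(BJ)/def2-SVP in the gas phase goes up by 1.4 kcal/mol, from 38.0 kcal/mol to 39.4 kcal/mol.

Now we put the two transition states side by side on the board. The group stands on C7. The bond to ask about next is C7-S1. In the optimised structures, C7-S1 at the transition state of the cyclopropyl member, 2.56 Å, is shorter than that bond at the transition state of the pentafluorophenyl member, 2.61 Å. Then we follow H4 and write down all the distances. The pentafluorophenyl member shows 1.31 Å for H4-O3 and 1.29 Å for H4-C4 and 2.61 Å for C7-S1 at the transition state of the pentafluorophenyl member, and the cyclopropyl member shows 1.29 Å for H4-O3 and 1.31 Å for H4-C4 and 2.56 Å for C7-S1 at the transition state of the cyclopropyl member.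

How far has each bond come? By bond order is meant the Wiberg bond order in the IAO basis, at B3LYP-D3(BJ)/def2-SVP. The two members are about the same in the H4-O3 distance, the H4-C4 distance, the share of its change in bond order that H4-O3 has made, the share of its change in bond order that H4-C4 has made and the share of its change in bond order that C7-S1 has made, all at the transition state. Which of H4-C4 and H4-O3 has come further within each member? At the transition state of the pentafluorophenyl member, H4-C4 and H4-O3 are about equally far along, and H4-C4 and H4-O3 are about equally far along at the transition state of the cyclopropyl member. Where on the path do these saddle points sit? The transition state is central in both members.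

And where does the step end, once the two product molecules have separated? The reaction energy in electronic energy between the separate, relaxed molecules of the two sides at ωB97M-V/def2-TZVP//B3LYP-D3(BJ)/def2-SVP in the gas phase for the pentafluorophenyl member, 19.9 kcal/mol, is lower than that for the cyclopropyl member, 23.8 kcal/mol.

We turn back to the barrier for one other computed pair: the barrier in electronic energy above the reactant at its lowest located minimum at B3LYP-D3(BJ)/def2-SVP in the gas phase for the cyclopropyl member, 26.0 kcal/mol, is higher than that for the pentafluorophenyl member, 23.5 kcal/mol.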